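Notes to self on the methyl-transfer step `O=[C:2](O)[CH3:1].C=[C:9]=[NH+:3][O-:6]>>C=[C:9]([NH:3][O:6][C:2](=O)O)[CH3:1]`. Start with the drawing. Partner A is `C=[C:9]=[NH+:3][O-:6]`, which bears N3, O6 and C9, and partner B is `[CH3:1][C:2](=O)O`, which bears C1 and C2. In partner B the methyl carbon C1 sits on the carboxyl carbon C2, which also carries a carbonyl oxygen and a hydroxyl group. In partner A the carbon C9 stands between a terminal methylene group and the protonated nitrogen N3, and N3 bears the oxide oxygen O6, drawn with a formal negative charge. To reach `C=[C:9]([CH3:1])[NH:3][O:6][C:2](=O)O`, C1-C2 breaks, C1-C9 forms and C2-O6 forms. The reacting atoms C1, C2, O6, N3 and C9 make a ring of five at the transition state.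

What would one expect without numbers? The forecaster reasoned that the negatively charged oxide oxygen should be a strong nucleophile and that the polarised carboxyl carbon should be a good electrophile. It therefore expected the oxygen attack to be further along at the saddle point, with that contact already fairly short. The forecaster thought that the methyl group would be a poor leaving group from an unactivated carbon-carbon bond. It expected the methyl carbon to be only partly handed over, with its new contact still long. The forecaster argued that cleaving such a bond without any help should make the step costly.

Now the geometry. The optimised saddle point has C1-C9 at 2.18 Å and C2-O6 at 1.60 Å and C1-C2 at 1.87 Å at the transition state. For the carbon-carbon contact, the forecast of 2.30 Å for C1-C9 came out 0.12 Å too long, which counts as a hit. The forecast of 1.80 Å for C2-O6 came out 0.20 Å too long.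

How far has each bond come? A convention to fix here: the bond orders are of Wiberg's kind, in the IAO basis and the charges are IAO charges, at B3LYP-D3(BJ)/def2-SVP. In these terms C2-O6 has covered 60% of the way to its product bond order at the transition state, and C1-C9 has covered 30% of the way to its product bond order. The breaking bond is also worth noting: C1-C2 has covered 43% of the way to its product bond order. On relative progress, the blind forecast that C2-O6 would be further along than C1-C9 at the transition state holds: C2-O6 is further along than C1-C9 at the transition state. Following the whole path, along the path C2-O6 changes before C1-C9. As for its shape, the path runs in one stage.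

How high is the climb? For the bookkeeping, barriers are counted from the complex of the two partners; unless something else is named they are given in electronic energy, in the gas phase, at M06-2X/def2-TZVP//B3LYP-D3(BJ)/def2-SVP. The calculation finds a 59.7 kcal/mol barrier in electronic energy above the complex of the two partners at M06-2X/def2-TZVP//B3LYP-D3(BJ)/def2-SVP in the gas phase. Checked against that value, the blind forecast of 52.0 kcal/mol for the barrier in electronic energy above the complex of the two partners at M06-2X/def2-TZVP//B3LYP-D3(BJ)/def2-SVP in the gas phase came out 7.7 kcal/mol too low.

What does it cost to bend each molecule into shape? Here the electronic distortion energy of partner B at B3LYP-D3(BJ)/def2-SVP in the gas phase, 56.6 kcal/mol, is larger than that of partner A, 14.1 kcal/mol. Where does the step end? At the far side stands a reaction energy of -47.6 kcal/mol in electronic energy between the minima at the two ends of the path at M06-2X/def2-TZVP//B3LYP-D3(BJ)/def2-SVP in the gas phase.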